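Two bonds have to be made in `O=C[C:2](C=O)=[S+:5][O-:7].CC(=O)[C:8]#[CH:1]>>CC(=O)[C:8]1=[CH:1][O:7][S:5][C:2]1(C=O)C=O`: C2-C8 and O7-C1. What has to be broken? As drawn, no pair of bonded atoms comes apart: C2-S5 drops to a single bond, the triple bond C8-C1 ends as a double bond, and S5-O7 is drawn single on both sides.

As drawn, from left to right, this step is a 1,3-dipolar cycloaddition of a sulfine (a thiocarbonyl oxide) to an alkyne.

In the sulfine `O=C[C:2](C=O)=[S+:5][O-:7]`, C2 carries two aldehyde groups and a double bond to S5; S5 bears the formal plus charge and O7, bonded to S5, the formal minus charge. In the alkyne `[CH:1]#[C:8]C(C)=O`, C8 carries the acetyl group and C1 its hydrogen. In `CC(=O)[C:8]1=[CH:1][O:7][S:5][C:2]1(C=O)C=O`, C1 is bonded to O7 and C8 to C2, so a ring of five atoms closes through C2, S5, O7, C1 and C8. C2 now holds both aldehyde groups, C8 keeps the acetyl group, and C1 keeps its hydrogen. That much anyone can read off the drawing. A drawing gives no distances and no heights, and those are what a sceptic asks for.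

What follows is electronic energy at B3LYP-D3(BJ)/def2-SVP in the gas phase, with each barrier counted from the complex of the two partners, wherever nothing else is named. Bond orders are Wiberg bond orders in the IAO basis.

Take nothing on trust, then, and begin with the atoms themselves: how far apart do C2 and C8, and O7 and C1, stand near the start of the stretch in which the bonds change? At 1% of the stretch of the path in which the bonds change, the electronic energy at B3LYP-D3(BJ)/def2-SVP in the gas phase is 7.9 kcal/mol above the complex of the two partners, with C2-C8 at 2.73 Å (bond order 0.04), O7-C1 at 2.39 Å (0.08).

Where does the transition state lie? The transition state is reached at 33% of the stretch of the path in which the bonds change. Is that place early or late? Early or late is judged here by the bond orders: on average the two forming bonds have come 30% of their way at the transition state (early under 40%, late over 60%), which makes it early; the place on the way, in per cent of the stretch, is a second measure. Along the path the bonds change in one stage.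

How high is the climb over it? The calculation gives a 17.0 kcal/mol barrier above the complex of the two partners, in electronic energy at B3LYP-D3(BJ)/def2-SVP in the gas phase. Beside it stands a 25.4 kcal/mol barrier above the complex of the two partners, in electronic energy at ωB97M-V/def2-TZVP//B3LYP-D3(BJ)/def2-SVP in the gas phase.

On the other side of the transition state, what has become of C2-C8 and O7-C1? At 97% of the stretch of the path in which the bonds change, the electronic energy at B3LYP-D3(BJ)/def2-SVP in the gas phase is 39.6 kcal/mol below the complex of the two partners, with C2-C8 at 1.56 Å (bond order 0.93), O7-C1 at 1.36 Å (1.09). At 97% of that stretch the path is not yet at its end: the energy there lies 16.4 kcal/mol above the minimum at the product end of the path. Computed for the step is a -56.0 kcal/mol reaction energy between the minima at the two ends of the path, in electronic energy at B3LYP-D3(BJ)/def2-SVP in the gas phase. A basis as small as def2-SVP describes oxidised sulfur poorly. With the geometries unchanged, a better level, ωB97M-V/def2-TZVP, gives this step a reaction energy of -49.2 kcal/mol.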